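`C[C@H:4]1[C:9](=O)[CH:3]=[C:6]1Cl`

What becomes of this chlorinated four-membered ring, and how high is the barrier on the way there?

Begin with the groups on the ring as drawn. C4 carries a methyl group and one hydrogen, and all four of its bonds are single. On one side of it stands C9, the carbonyl carbon, with its double bond to oxygen. On the other side stands C6, which carries the chlorine. C6 is double-bonded to C3, and C3 carries one hydrogen and closes the ring through C9. With those places in mind, here is the reaction with its labels: `C[C@H:4]1[C:9](=O)[CH:3]=[C:6]1Cl>>C/[CH:4]=[C:6](\Cl)[CH:3]=[C:9]=O`.

Now compare the two sides atom by atom. No atom leaves and none arrives, so the product is an isomer of the reactant. The methyl group stays on C4, the chlorine stays on C6, and the oxygen stays on C9. The ring is gone, and C4, C6, C3 and C9 now stand in a row as an open chain. To get there, C9-C4 breaks, cutting the link between the carbonyl carbon and the methyl-bearing carbon. C9-C3 rises to a double bond, and C9 now carries two double bonds, as the ketene end of the product. C6-C4 rises to a double bond, and C3-C6 drops to a single bond. Read from C4 to the oxygen, the product has a double, a single, a double and a double bond in a row.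

All of this is one step, with one saddle point between the ring and the open chain. What remains is the height of that saddle point.

Each number in a solvent rests on single points at the gas-phase geometries, in electronic energy at B3LYP-D3(BJ)/def2-SVP, and is set against the gas phase; the barrier is counted from the minimum at the reactant end of the path; up to 0.5 kcal/mol counts as about the same.

For this ring opening the calculation gives a barrier of 22.8 kcal/mol in the gas phase.

In the conductor-like model acetonitrile raises the barrier by 1.5 kcal/mol and toluene raises it by 0.8 kcal/mol.

In SMD acetonitrile raises the barrier by 1.9 kcal/mol and toluene raises it by 1.3 kcal/mol.

The conductor-like model and SMD lie within 0.5 kcal/mol of each other in the barrier, for each solvent.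

Charges are IAO charges.

The labelled atoms are the ring carbons as drawn, namely C4 with its methyl group, C6 with its chlorine, C3 with its hydrogen and the carbonyl carbon C9; at them C9-C4 breaks, C9-C3 and C6-C4 rise to double bonds, and C3-C6 drops to a single bond.

The labelled atoms bear 0.17 e more charge, whatever its sign, at the transition state than at the reactant end of the path.

In every 100 steps computed alike whose labelled atoms bear over 0.10 e more charge, signs aside, at the transition state, acetonitrile in the conductor-like model lowers the barrier in 64, raises it in 16 and leaves it about the same in 20: this step belongs to the 16 with the higher barrier; in SMD acetonitrile raises this step's barrier.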